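`[H]/N=[C:3](/[N:7]=[CH:9]/C)[O:2]C`

One bond to make, C9-O2, and one to break, C3-O2, define the step `[H]/N=[C:3](/[N:7]=[CH:9]/C)[O:2]C>>C[O:2][CH:9](C)[N:7]=[C:3]=N`. Steps of two public data sets, computed anew, with the same pattern of forming, breaking and order-changing bonds between the same elements make up its class. A single molecule stands on each side of the arrow, and the reactant holds no ring and no formal charge as drawn. C3 is its branching point and carries three neighbours: a terminal nitrogen bearing one hydrogen and joined by a double bond, O2 joined by a single bond, and N7, also joined by a single bond. Beyond C3, O2 carries a methyl group. N7 bears no hydrogen and is joined by a double bond to C9, which carries one hydrogen and a methyl group. C3 and C9 are thus the two carbon atoms that exchange O2, and N7 is the atom between them. N7 stays bonded to both carbon atoms on each side of the step, and the orders of those two bonds are what differ. As C9-O2 forms and C3-O2 breaks, C9-N7 drops to a single bond and C3-N7 rises to a double bond. O2 keeps its methyl group. At the saddle point, the reacting atoms O2, C3, N7 and C9 form a ring of four atoms. New in the product is a carbodiimide unit: C3 now bears two double bonds, one to N7 and one to the terminal nitrogen, and no oxygen. C9 now bears four single bonds, to O2, N7, its hydrogen and its methyl group. Gas phase, electronic energies, barriers from the minimum at the reactant end of the path; the geometries come from B3LYP-D3(BJ)/def2-SVP. This step's barrier reads 49.3 kcal/mol at B3LYP/def2-SVP and 48.7 kcal/mol at B3LYP-D3(BJ)/def2-SVP, a move by -0.6 kcal/mol. In its class, 72 steps computed alike, the same change comes to -0.7 kcal/mol in the median and to between -1.3 kcal/mol and -0.2 kcal/mol in eight of ten: this step lies inside that span. For a next step of this class computed alike: add the class's median to the barrier at B3LYP/def2-SVP and allow for 0.6 kcal/mol: in eight of ten or more of these steps the sum lay that near the barrier at B3LYP-D3(BJ)/def2-SVP. This step's own sum, 48.6 kcal/mol, misses its barrier at B3LYP-D3(BJ)/def2-SVP by 0.1 kcal/mol: within the allowance; taken as it is, the barrier at B3LYP/def2-SVP misses that at B3LYP-D3(BJ)/def2-SVP by 0.6 kcal/mol; this step is itself among the 72 steps counted.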